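Bonds to make and break in `C[N+:4](C)([O-:2])[CH2:7][C:8]#[C:1]c1cccc([N+](=O)[O-])c1>>C[N:4](C)[O:2][C:1](c1cccc([N+](=O)[O-])c1)=[C:8]=[CH2:7]`: C1-O2 forms, C7-N4 breaks.

Going through the two sides atom by atom. On the left, N4 has a formal positive charge, two methyl groups, O2 with a formal negative charge, and the methylene carbon C7. On the right, O2 is still bonded to N4, but both formal charges are gone. O2 now bridges N4 and C1. C1 carries the nitro-substituted ring on both sides, and nothing changes at that ring or at the methyl groups. Along the chain from O2 to C1 lie N4, C7 and C8. The carbon framework has to reorganise as well: C1-C8 drops to a double bond and C8-C7 rises to a double bond, so C1, C8 and C7 end up as an allene with C7 as its methylene end.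

As drawn, from left to right, this step is a [2,3] shift of propargylamine N-oxides to O-allenyl hydroxylamines.

Open questions for these notes. How high does the saddle point stand over the reactant? How much does that height move when the structures stay fixed and the method is swapped? What does a continuum solvent do to it? And where does the step end up? Note to self: every barrier below belongs to one and the same saddle point.

Convention before any energy: unless the sentence names something else, read every energy as electronic energy at ωB97M-V/def2-TZVP on geometries from B3LYP-D3(BJ)/def2-SVP in the gas phase and every barrier as measured from the reactant at its lowest located minimum. The step has to clear a barrier of 20.7 kcal/mol in electronic energy above the reactant at its lowest located minimum at ωB97M-V/def2-TZVP//B3LYP-D3(BJ)/def2-SVP in the gas phase.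

Now for the swap of methods, with the structures held still. Keeping the structures of the saddle point and of the minima on both sides as B3LYP-D3(BJ)/def2-SVP gave them, the barrier in electronic energy above the reactant at its lowest located minimum in the gas phase is 11.1 kcal/mol at B3LYP-D3(BJ)/def2-SVP, 14.7 kcal/mol at B3LYP-D3(BJ)/def2-TZVP, 19.9 kcal/mol at M06-2X/6-31G(d), 17.3 kcal/mol at PBE0-D3(BJ)/def2-TZVP and 20.7 kcal/mol at ωB97M-V/def2-TZVP.

Next, each shift against the method that produced the geometries. Set against B3LYP-D3(BJ)/def2-SVP, B3LYP-D3(BJ)/def2-TZVP//B3LYP-D3(BJ)/def2-SVP raises the barrier, counted from the reactant at its lowest located minimum, by 3.6 kcal/mol; both barriers are in electronic energy in the gas phase. Likewise, set against B3LYP-D3(BJ)/def2-SVP, M06-2X/6-31G(d)//B3LYP-D3(BJ)/def2-SVP raises the barrier, counted from the reactant at its lowest located minimum, by 8.8 kcal/mol; both barriers are in electronic energy in the gas phase. And again, set against B3LYP-D3(BJ)/def2-SVP, PBE0-D3(BJ)/def2-TZVP//B3LYP-D3(BJ)/def2-SVP raises the barrier, counted from the reactant at its lowest located minimum, by 6.2 kcal/mol; both barriers are in electronic energy in the gas phase.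

Solvent goes in at the end, with two continuum models for each of two solvents. The barrier, counted from the reactant at its lowest located minimum, rises by 4.9 kcal/mol on the way from the gas phase into a conductor-like polarizable continuum model of acetonitrile, at B3LYP-D3(BJ)/def2-SVP, in electronic energy. With the other model for that solvent, the barrier, counted from the reactant at its lowest located minimum, rises by 3.4 kcal/mol on the way from the gas phase into the SMD (solvation model based on density) continuum model of acetonitrile, at B3LYP-D3(BJ)/def2-SVP, in electronic energy. Turning to the second solvent, the barrier, counted from the reactant at its lowest located minimum, rises by 2.8 kcal/mol on the way from the gas phase into a conductor-like polarizable continuum model of toluene, at B3LYP-D3(BJ)/def2-SVP, in electronic energy. With its other model, the barrier, counted from the reactant at its lowest located minimum, rises by 1.8 kcal/mol on the way from the gas phase into the SMD (solvation model based on density) continuum model of toluene, at B3LYP-D3(BJ)/def2-SVP, in electronic energy.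

That leaves the far end of the path, the allene product.

The step has a reaction energy that comes to -23.1 kcal/mol in electronic energy between the minima at the two ends of the path at B3LYP-D3(BJ)/def2-SVP in the gas phase.

It also has a reaction energy that comes to -16.4 kcal/mol in electronic energy between the minima at the two ends of the path at ωB97M-V/def2-TZVP//B3LYP-D3(BJ)/def2-SVP in the gas phase.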